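Which bonds change in this step, between which atoms, and what barrier does the calculation give for it? In `C[N+:5](=[CH2:8])[C-:9](C(=O)C(F)F)[C:4](C(F)F)=[O:3]>>C[N:5]1[CH2:8][O:3][C:4](C(F)F)=[C:9]1C(=O)C(F)F`, N5 carries a methyl group and a formal positive charge, C8 is a methylene end joined to N5 by a double bond, and C9, joined to N5 by a single bond, carries a formal negative charge and a difluoroacetyl group. C9 is also bonded to C4, the carbonyl carbon of a second difluoroacetyl group, whose oxygen is O3 and which bears a difluoromethyl group. The step drawn here, read from left to right, is a ring closure of an acyl azomethine ylide to a 4-oxazoline. The reactant is an open chain of five atoms with C8 at one end and O3 at the other. The new bond C8-O3 closes the chain. N5-C8 drops to a single bond, C4-O3 drops to a single bond, and C9-C4 rises to a double bond. The product is an uncharged five-membered ring, with a methylene group between N5 and O3. Its carbon-carbon double bond has the difluoromethyl group on C4 and the remaining difluoroacetyl group on C9. The zero of every barrier is the reactant at its lowest located minimum; all barriers rest on electronic energies from B3LYP-D3(BJ)/def2-SVP; a solvent model enters by single points alone, on the geometries optimised in the gas phase. This step has a barrier of 3.1 kcal/mol in the gas phase and one of 5.1 kcal/mol in a conductor-like polarizable continuum model of toluene: a change of +2.0 kcal/mol. Looking at all 43 counted steps of this class, this change of medium moves the barrier by +0.6 kcal/mol in the median; +0.2 kcal/mol to +1.0 kcal/mol covers eight of ten steps; this step, itself counted, lies above that span. Should a further step of the class come up, the barrier in the conductor-like model of toluene is estimated as the one in the gas phase plus 0.6 kcal/mol, the margin being 0.4 kcal/mol, the farthest that the span runs from its median; the margin takes up the spread of the shift: how near a continuum model comes to a real solvent is another matter; with 0.4 kcal/mol of margin on 0.6 kcal/mol, eight cases of ten share the sign of the shift, while its size runs from +0.2 kcal/mol to +1.0 kcal/mol. Carried out on this step, the rule gives 3.1 kcal/mol plus 0.6 kcal/mol, that is 3.7 kcal/mol; the barrier computed in the conductor-like model of toluene is 5.1 kcal/mol, a distance of 1.4 kcal/mol, outside the margin; with nothing added the gap would be 2.0 kcal/mol.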